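Let us put the starting material on the board, with every bond still as drawn: `C[C@:3](O)([C:4]#[CH:7])[C:2](N)=O`. C3 is a carbon with four different neighbours. It carries a methyl group, a hydroxyl group, the ethynyl unit that begins at C4 and ends at C7, and the amide carbon C2. On the other side of the arrow we write `C[C:3](O)=[C:4]=[CH:7][C:2](N)=O`. Here the amide carbon C2 is attached to C7, and C3, C4 and C7 make up an allene.

So the amide group moves from one end of a three-carbon chain to the other. Reading the two drawings against each other, C3-C2 breaks and C2-C7 forms. Within the chain, C3-C4 rises to a double bond, and C4-C7 drops to a double bond. The reacting atoms are C2, C3, C4 and C7, and at the transition state they form a ring of four atoms.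

What do we want to know? How high is the climb? Where on the path does the top lie? And does the amide carbon let go of C3 and take hold of C7 in one motion, or does one of these events come ahead of the other?

We need two conventions, and then we walk. For anything that says how far a bond has come, bond orders are Wiberg bond orders in the IAO basis. For the energies, the level is B3LYP-D3(BJ)/def2-SVP in the gas phase and the energies are given in electronic energy, unless something else is named; a barrier is counted from the minimum at the reactant end of the path.

We begin the walk on the reactant side and keep our eyes on C2 and its two partners, C3 and C7. In the calculation, at 25% of the stretch of the path in which the bonds change the electronic energy at B3LYP-D3(BJ)/def2-SVP in the gas phase is 49.0 kcal/mol above the minimum at the reactant end of the path, with C2-C7 at 2.45 Å (bond order 0.09), C3-C2 at 1.90 Å (0.59).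

Next we ask where the top of the path is. The transition state lies at 52% of the stretch of the path in which the bonds change. Its height comes out as a barrier of 70.8 kcal/mol in electronic energy above the minimum at the reactant end of the path at B3LYP-D3(BJ)/def2-SVP in the gas phase. On the same geometries, the second method yields a barrier of 76.5 kcal/mol in electronic energy above the minimum at the reactant end of the path at ωB97M-V/def2-TZVP//B3LYP-D3(BJ)/def2-SVP in the gas phase.

Now we go over to the product side, and we look at the same two distances from C2 again, the one to C3 and the one to C7. There, at 76% of the stretch of the path in which the bonds change the electronic energy at B3LYP-D3(BJ)/def2-SVP in the gas phase is 50.3 kcal/mol above the minimum at the reactant end of the path, with C2-C7 at 1.83 Å (bond order 0.69), C3-C2 at 2.40 Å (0.09).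

That leaves the question of sequence for the two bonds at the amide carbon. We can pin each one down by the place on the path where its bond order has come to the midpoint of its change. For the old bond, C3-C2 is half changed at 36% of the stretch of the path in which the bonds change. For the new bond, C2-C7 is half changed at 65% of that stretch. The computed bond orders settle the matter: along the path C3-C2 changes before C2-C7.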